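`c1c2ccccc2ccc1COc1c[c:8](ccc1)[C:1]1([CH2:4][CH2:2][CH2:5][CH2:3][CH2:7]1)[O:6]C`

Ring carbon C1 carries the methoxy oxygen O6 and the aryl carbon C8, while the other ring carbons bear only hydrogen. The aryl ring in turn holds, at its meta position, an oxygen that leads through a methylene to a naphthalene. Here is the whole molecule: `c1c2ccccc2ccc1COc1c[c:8](ccc1)[C:1]1([CH2:4][CH2:2][CH2:5][CH2:3][CH2:7]1)[O:6]C`. The moving part is the ring C1-C7-C3-C5-C2-C4, and its last bond is C4-C1. What happens here is a cyclohexane ring moving out of its chair. The chair is the one in which O6 on C1 is equatorial and C8 on C1 is axial. Both geometries and energies were computed with the neural network potential OrbMol v2. Whether this chair is the lower of the two was not computed.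

The forecaster took plain cyclohexane as the baseline and asked only what the busy centre at C1 added to it. In the starting chair, the aryl group at C8 was judged to press against the axial hydrogens on C2 and C3, while O6 sat comfortably equatorial; turning the aryl face was thought to ease only part of this, leaving the start somewhat raised. Moving towards the twist-boat was expected to swing C8 away from those hydrogens and trim both the barrier and the end energy. Against that, the forecaster weighed the squeeze of the geminal groups on the hydrogens of C4 and C7 as the ring flattened near C1, along with the lost attractive contact between the aryl face and the ring, and concluded that the barrier would fall only modestly. The long naphthylmethoxy arm was set aside as a spectator, too far from the ring to add anything beyond some conformational noise. The forecast therefore placed the barrier just under the parent's and the twist-boat somewhat further beneath the parent's.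

Here is what the calculation gave. The potential approximates ωB97M-V/def2-TZVPD. The two minima are a chair and a twist-boat. Gas-phase electronic energy is meant, counted from the starting minimum. The path climbs to a saddle point 9.1 kcal/mol above the start. One starting conformer lies behind the barrier. The guess for the barrier, 9.8 kcal/mol, came out 0.7 kcal/mol too high. Now the end of the step. The step ends 6.1 kcal/mol above its start. The guess for end minus start, 4.6 kcal/mol, proved 1.5 kcal/mol too low. That same saddle costs 3.0 kcal/mol for the reverse step. In the chair the total pucker of the ring is 0.57 Å, at the transition state 0.56 Å, in the twist-boat 0.75 Å. The other chair lies beyond this step and was not computed.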